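`CC(C)(C)[C:2]1=[CH:5][C@:10]2(C)[N:4]=[N:1][C@H:7]1[N:11]=[N:8]2>>CC(C)(C)[c:2]1[cH:7][n:1][n:4][c:10](C)[cH:5]1.[N:11]#[N:8]`

`C[Si](C)(C)[C:2]1=[CH:5][C@@:10]2(C)[N:4]=[N:1][C@@H:7]1[N:11]=[N:8]2>>C[Si](C)(C)[c:2]1[cH:7][n:1][n:4][c:10](C)[cH:5]1.[N:11]#[N:8]`

The pair shown is made of two reactions of a single class: each time, from left to right as drawn, a retro-Diels-Alder loss of dinitrogen from the bicyclic adduct of an azine and an alkyne.

One group separates the two structures: the tert-butyl member carries a tert-butyl group on C2, and the trimethylsilyl member carries a trimethylsilyl group on that same carbon. On the left-hand side of each reaction stands one bicyclic molecule with C10 and C7 as its bridgeheads; the three bridges between them are C5 and C2, N4 and N1, N8 and N11. On the right-hand side stand two molecules: a pyridazine whose six-membered ring runs C2, C5, C10, N4, N1, C7, and dinitrogen made of N8 and N11. Both reactions change the same bonds. C10-N8 and N11-C7 break, and no new pair of atoms is joined. N8-N11, a double bond on the left, is the triple bond of dinitrogen on the right. C10-N4, C10-C5, C7-N1 and C7-C2, single on the left, are ring bonds of the pyridazine on the right, and so are N1-N4 and C2-C5, drawn double on the left. The changed group sits on C2, which loses no bond. C2 is bonded to C7, so the group stands next to the atom that gives up N11, and further off from C10, with C5 between. In the pyridazine it keeps that place, on the ring carbon between C5 and C7.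

The reaction energies compared are electronic ones, from the single level B3LYP-D3(BJ)/def2-SVP; two reaction energies within 1.0 kcal/mol of each other are too close to call; otherwise the more negative one is named as the lower; one definition serves both members: right-hand side less left-hand side, taken between the separate, relaxed molecules of the two sides; the structures of reactants and products were optimised once, in the gas phase, and both media use them.

In the gas phase the tert-butyl member shows a reaction energy of -57.7 kcal/mol, the trimethylsilyl member one of -56.2 kcal/mol; the tert-butyl member's reaction energy is the lower of the two, by 1.5 kcal/mol.

The tert-butyl member has a reaction energy of -59.5 kcal/mol in a conductor-like polarizable continuum model of acetonitrile, the trimethylsilyl member one of -57.8 kcal/mol, so that the tert-butyl member lies 1.7 kcal/mol lower.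

The difference, the trimethylsilyl member's reaction energy less the tert-butyl member's, is itself a reaction energy: that of a formal exchange, the trimethylsilyl member's reaction run forwards and the tert-butyl member's run backwards.

As the medium changes, the tert-butyl member's reaction energy shifts by -1.8 kcal/mol, the trimethylsilyl member's by -1.6 kcal/mol; with its sign, the difference is +1.5 kcal/mol before and +1.7 kcal/mol after the change, 0.2 kcal/mol apart.

Within the class (53 counted pairs from 42 reactions), signs aside, the median is 1.8 kcal/mol for a reaction energy's shift and 0.3 kcal/mol for a difference's change, and 0.5 kcal/mol bounds the change in eight pairs out of ten; a lower member can be named in the gas phase in 30 pairs: in the conductor-like model of acetonitrile the same member is lower in 28, the other in none, and the call is too close in 2; this pair was itself counted for the class.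

If a further pair from the class is to be judged, take the difference as it stands in the gas phase and use that value in the conductor-like model of acetonitrile: eight pairs out of ten stay within 0.5 kcal/mol; in 28 of the 30 ranked pairs the lower member stays the same; one reaction energy alone shifts by 1.8 kcal/mol in the median, at least double the 0.3 kcal/mol of a difference; the counts compare one setting with the other and give no verdict on the continuum model.

The rule, applied to this pair, misses by 0.2 kcal/mol, within the 0.5 kcal/mol allowed; the ranking is the same both times: the tert-butyl member lies lower in the gas phase and in the conductor-like model of acetonitrile.

How often such an estimate holds was counted on some computed cases of the class; for further cases it may hold less often.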